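`COC(=O)c1cccc([C:8]#[N+:9][S-:3])c1.CO[CH:6]=[CH2:1]`

Both reactions start from the same molecule, `COC(=O)c1cccc([C:8]#[N+:9][S-:3])c1`: a benzene ring that carries an ester group and the three-atom chain of C8, N9 and S3, with a formal positive charge on N9 and a formal negative charge on S3. Both use an alkene with a methylene end, C1, and a substituted carbon, C6. In both, C8-C6 forms and S3-C1 forms, C6-C1 drops to a single bond, C8-N9 drops to a double bond, and the product holds a ring of C8, N9, S3, C1 and C6.

What changes is the one group on C6. It is methoxy in `[CH2:1]=[CH:6]OC` and methyl in `[CH2:1]=[CH:6]C`. C6 gains a bond in this step: the change sits directly on a reacting atom, and one atom away from C1, the other alkene carbon. Three questions are open. What does the change do to the barrier? What does it do to each of the two new bonds at the transition state? And where does each reaction end?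

The barrier needs a convention: the level is ωB97M-V/def2-TZVP//B3LYP-D3(BJ)/def2-SVP in the gas phase and the energies are given in electronic energy, unless something else is named; a barrier is counted from the separated molecules. In the calculation, going from the methoxy member to the methyl member lowers the barrier in electronic energy above the separated molecules at ωB97M-V/def2-TZVP//B3LYP-D3(BJ)/def2-SVP in the gas phase by 2.7 kcal/mol, from 12.9 kcal/mol to 10.2 kcal/mol.

Now the transition states, taken one bond at a time. The group stands on C6, and C6 is the carbon that meets C8. How long is C8-C6 in each member? In the optimised structures, C8-C6 at the transition state of the methyl member, 2.28 Å, is longer than that bond at the transition state of the methoxy member, 2.19 Å.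

The other new bond joins S3 to C1, a methylene carbon with no group of its own in either member. Does the change reach that bond as well? At this end of the alkene, S3-C1 at the transition state of the methyl member, 2.72 Å, is longer than that bond at the transition state of the methoxy member, 2.66 Å.

How far have the bonds come, and how evenly? Here by bond order is meant the Wiberg bond order in the IAO basis, at B3LYP-D3(BJ)/def2-SVP. In these terms, the transition state is early in both members, and the two members are about the same in the mean share of their change in bond order that the two forming bonds have made and the synchronicity, all at the transition state.

Where does the step end? Each reaction closes the ring and leaves the ester group in place on the benzene ring. The computed result is that the reaction energy in electronic energy between the separate, relaxed molecules of the two sides at ωB97M-V/def2-TZVP//B3LYP-D3(BJ)/def2-SVP in the gas phase for the methoxy member, -48.0 kcal/mol, is higher than that for the methyl member, -53.1 kcal/mol.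

One more comparison uses the energies from the geometry method: the barrier in electronic energy above the separated molecules at B3LYP-D3(BJ)/def2-SVP in the gas phase for the methyl member, 5.8 kcal/mol, is lower than that for the methoxy member, 7.8 kcal/mol.

Does the C8-C6 distance at the transition state go along with the barrier in this pair?

In this pair the lower barrier in electronic energy above the separated molecules at ωB97M-V/def2-TZVP//B3LYP-D3(BJ)/def2-SVP in the gas phase goes with the longer C8-C6 distance at the transition state.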